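The bonds to be made and broken stand in the reaction as drawn, `C/[N+:2]([CH2-:9])=[CH:3]/[C:5](C)=O.CN(C)[CH:1]=[CH2:4]>>CN(C)[C@H:1]1[CH2:9][N:2](C)[C@@H:3]([C:5](C)=O)[CH2:4]1`. Two bonds form, C3-C4 and C9-C1, and the drawing marks none as breaking outright. C4-C1, drawn double in the right-hand molecule, drops to a single bond, as does N2-C3 in the left-hand one. In the left-hand molecule, N2 carries a formal positive charge and a methyl group, C9 is a methylene end with a formal negative charge, and C3 carries a carbonyl group whose carbon is C5. In the right-hand molecule, C1 carries the dimethylamino group and C4 is a methylene end. The new bonds join C9 to C1 and C3 to C4, so the product as drawn holds a five-membered ring of N2, C3, C4, C1 and C9. The step drawn here, read from left to right, is a 1,3-dipolar cycloaddition of an azomethine ylide to an alkene.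

The saddle point of this step and the minima on both sides were optimised at B3LYP-D3(BJ)/def2-SVP, and the transition state is exo, with the C5 carbonyl group s-cis to the reacting double bond beside it. Every other level named here is a single point on those structures. What barrier does the geometry's own level give? What does each single point give? What reaction energy belongs to each level? How far does each barrier stand from that of the geometry's own level?

Unless something else is named, an energy here is an electronic energy at B3LYP-D3(BJ)/def2-SVP in the gas phase and a barrier is counted from the separated molecules. The calculation arrives at a barrier that comes to 6.5 kcal/mol in electronic energy above the separated molecules at B3LYP-D3(BJ)/def2-SVP in the gas phase. The first single point yields a barrier that comes to 6.1 kcal/mol in electronic energy above the separated molecules at M06-2X/6-31G(d)//B3LYP-D3(BJ)/def2-SVP in the gas phase. The second, with the same functional and a different basis set, yields a barrier that comes to 9.3 kcal/mol in electronic energy above the separated molecules at M06-2X/6-311+G(d,p)//B3LYP-D3(BJ)/def2-SVP in the gas phase. A change of functional brings a barrier that comes to 8.4 kcal/mol in electronic energy above the separated molecules at ωB97X-D/def2-SVP//B3LYP-D3(BJ)/def2-SVP in the gas phase. With that functional kept and the basis set changed, the fourth single point shows a barrier that comes to 10.6 kcal/mol in electronic energy above the separated molecules at ωB97X-D/6-311+G(d,p)//B3LYP-D3(BJ)/def2-SVP in the gas phase. The fifth, with another basis set again, shows a barrier that comes to 12.4 kcal/mol in electronic energy above the separated molecules at ωB97X-D/def2-TZVP//B3LYP-D3(BJ)/def2-SVP in the gas phase.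

Now the reaction energies, in the same order of levels. The step as drawn has a -44.0 kcal/mol reaction energy in electronic energy between the separate, relaxed molecules of the two sides at B3LYP-D3(BJ)/def2-SVP in the gas phase. The first single point has a -56.2 kcal/mol reaction energy in electronic energy between the separate, relaxed molecules of the two sides at M06-2X/6-31G(d)//B3LYP-D3(BJ)/def2-SVP in the gas phase. Then comes a -50.1 kcal/mol reaction energy in electronic energy between the separate, relaxed molecules of the two sides at M06-2X/6-311+G(d,p)//B3LYP-D3(BJ)/def2-SVP in the gas phase. The third single point has a -54.7 kcal/mol reaction energy in electronic energy between the separate, relaxed molecules of the two sides at ωB97X-D/def2-SVP//B3LYP-D3(BJ)/def2-SVP in the gas phase. The fourth has a -51.9 kcal/mol reaction energy in electronic energy between the separate, relaxed molecules of the two sides at ωB97X-D/6-311+G(d,p)//B3LYP-D3(BJ)/def2-SVP in the gas phase. The fifth has a -49.5 kcal/mol reaction energy in electronic energy between the separate, relaxed molecules of the two sides at ωB97X-D/def2-TZVP//B3LYP-D3(BJ)/def2-SVP in the gas phase.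

There remain the shifts of the barrier against the geometry's own level, taken in that order once more. For the first single point, going from B3LYP-D3(BJ)/def2-SVP to M06-2X/6-31G(d)//B3LYP-D3(BJ)/def2-SVP, in electronic energy in the gas phase, moves the barrier, counted from the separated molecules, by 0.4 kcal/mol: the two values count as about the same. For the second, going from B3LYP-D3(BJ)/def2-SVP to M06-2X/6-311+G(d,p)//B3LYP-D3(BJ)/def2-SVP, in electronic energy in the gas phase, raises the barrier, counted from the separated molecules, by 2.8 kcal/mol. For the third, going from B3LYP-D3(BJ)/def2-SVP to ωB97X-D/def2-SVP//B3LYP-D3(BJ)/def2-SVP, in electronic energy in the gas phase, raises the barrier, counted from the separated molecules, by 1.9 kcal/mol. For the fourth, going from B3LYP-D3(BJ)/def2-SVP to ωB97X-D/6-311+G(d,p)//B3LYP-D3(BJ)/def2-SVP, in electronic energy in the gas phase, raises the barrier, counted from the separated molecules, by 4.1 kcal/mol. For the fifth, going from B3LYP-D3(BJ)/def2-SVP to ωB97X-D/def2-TZVP//B3LYP-D3(BJ)/def2-SVP, in electronic energy in the gas phase, raises the barrier, counted from the separated molecules, by 5.9 kcal/mol.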